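Start with what is on the drawing. The reaction is `Fc1ccc([C:8]#[N+:3][CH2-:4])cc1.C/[CH:5]=[CH:2]\C(F)(F)F>>C[C@@H:5]1[C:8](c2ccc(F)cc2)=[N:3][CH2:4][C@@H:2]1C(F)(F)F`, and the reagent `[CH2-:4][N+:3]#[C:8]c1ccc(F)cc1` meets a second alkene in the other member, `C/[CH:5]=[CH:2]\OC(F)(F)F`. On the reagent, C8 carries the fluorophenyl ring, N3 sits in the middle and C4 is a methylene end. On the alkene, C5 carries a methyl group and C2 carries the group that varies. Two bonds form, C8-C5 and C4-C2, and they join the two molecules into a ring. The trifluoromethyl member has the carbon of its group bonded straight to C2. The trifluoromethoxy member has an oxygen there, with the same fluorinated carbon one atom further out. Either way the change sits directly on an atom that gains a bond.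

The forecaster reasoned that C4 would attack as the nucleophilic end (probably a mistake, since in a nitrile ylide of this kind that end is usually the nitrile carbon, C8) and that the barrier would depend mostly on how low the empty orbital of the alkene would lie. It reasoned that the trifluoromethyl group should pull that orbital down and make the alkene a good acceptor. The forecaster thought the lone pair on oxygen would push that orbital up, and it judged that the pull of the fluorines would only dampen this donation. The forecaster concluded that the trifluoromethoxy alkene would be the poorer partner, and it expected the trifluoromethyl member to have the lower barrier, with a figure put on the gap.

Here the level is ωB97M-V/def2-TZVP//B3LYP-D3(BJ)/def2-SVP in the gas phase, energies are told in electronic energy and a barrier is measured from the separated molecules, save where something else is named. The blind forecast that the trifluoromethyl member would have the lower barrier holds: the barrier in electronic energy above the separated molecules at ωB97M-V/def2-TZVP//B3LYP-D3(BJ)/def2-SVP in the gas phase for the trifluoromethoxy member, 8.1 kcal/mol, is higher than that for the trifluoromethyl member, 2.7 kcal/mol. On the size of the gap, the blind forecast of 3.0 kcal/mol for the gap by which the trifluoromethyl member would lie below the other, both barriers taken in electronic energy above the separated molecules at ωB97M-V/def2-TZVP//B3LYP-D3(BJ)/def2-SVP in the gas phase, came out 2.4 kcal/mol too small. Going from the trifluoromethyl group to the trifluoromethoxy group on C2, the barrier in electronic energy above the separated molecules at ωB97M-V/def2-TZVP//B3LYP-D3(BJ)/def2-SVP in the gas phase of the trifluoromethoxy member lies 5.4 kcal/mol above that of the trifluoromethyl member.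

Now the two transition states. For what comes next, by bond order is meant the Wiberg bond order in the IAO basis, by charge the IAO charge, at B3LYP-D3(BJ)/def2-SVP. The transition state is early in both members.

The varied group stands on C2. The bond to look at is C4-C2. C4-C2 at the transition state of the trifluoromethoxy member, 2.44 Å, is shorter than that bond at the transition state of the trifluoromethyl member, 2.57 Å. The other new bond is C8-C5, at the methyl end of the alkene. The two members are about the same in the C8-C5 distance, the charge on C8 and the charge on C4, all at the transition state. Within each member the two new bonds can be set against each other. C8-C5 at the transition state of the trifluoromethyl member, 2.39 Å, is shorter than C4-C2, 2.57 Å. C4-C2 at the transition state of the trifluoromethoxy member, 2.44 Å, is longer than C8-C5, 2.40 Å, and at the transition state of the trifluoromethoxy member, C8-C5 and C4-C2 are about equally far along.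

The carbon that carries the change comes next. The charge on C2 at the transition state of the trifluoromethoxy member, -0.03 e, is more positive than that at the transition state of the trifluoromethyl member, -0.26 e. Its neighbour at the methyl end is C5. The charge on C5 at the transition state of the trifluoromethoxy member, -0.15 e, is more negative than that at the transition state of the trifluoromethyl member, -0.10 e.

Then the end of the step, the ring `C[C@@H]1C(c2ccc(F)cc2)=NC[C@@H]1C(F)(F)F` on one side and `C[C@H]1C(c2ccc(F)cc2)=NC[C@H]1OC(F)(F)F` on the other. Between the separate molecules and these rings, the reaction energy in electronic energy between the separate, relaxed molecules of the two sides at ωB97M-V/def2-TZVP//B3LYP-D3(BJ)/def2-SVP in the gas phase for the trifluoromethoxy member, -77.5 kcal/mol, is higher than that for the trifluoromethyl member, -79.5 kcal/mol.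

Does the C4-C2 distance at the transition state go along with the barrier in this pair?

In this pair the lower barrier in electronic energy above the separated molecules at ωB97M-V/def2-TZVP//B3LYP-D3(BJ)/def2-SVP in the gas phase goes with the longer C4-C2 distance at the transition state.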